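`[H]/N=[C:6](/N)[C:5](=C)[NH:9][C:4](C)=O`

Of the bonds C4-C6, C6-C5 and N9-C4, which have to be made and which have to be broken in `[H]/N=[C:6](/N)[C:5](=C)[NH:9][C:4](C)=O>>[H]/N=[C:6](/N)[C:4](C)=O.C=[C:5]=[NH:9]`?

The bonds that change in this step: a carbon-carbon bond forms, a carbon-carbon bond breaks, a carbon-nitrogen bond breaks and a carbon-nitrogen single bond becomes a double bond; the members of its class, steps that start from one molecule, drawn from two public data sets and recomputed here, share this pattern. Of a structure only the changing bonds, and which of them have an atom in common, decide on membership; 10 non-hydrogen atoms is the largest member's size.

The reactant is a single open-chain molecule built around C5. C5 carries a terminal methylene group through a double bond, and its two single bonds go to C6 and N9. C6 is the carbon of an amidine group, with an imine nitrogen and an amino nitrogen on it. N9 bears one hydrogen and is the nitrogen of an amide, whose carbonyl carbon C4 also bears a methyl group. Along the chain from C4 through N9 and C5 to C6 lie three bonds, and the two ends of that chain are the atoms to be joined. C4-C6 forms, which links the carbonyl carbon to the amidine carbon. C6-C5 breaks and N9-C4 breaks, and the one molecule becomes two. N9-C5 rises to a double bond. At the saddle point the reacting atoms C4, C6, C5 and N9 form a ring of four atoms. One product is an acyl amidine, in which C4 now bears C6 in place of N9. The other is a ketenimine, in which C5 has double bonds to both the methylene carbon and N9.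

One level throughout, B3LYP-D3(BJ)/def2-SVP, gas phase, geometries and harmonic frequencies included; in this class one molecule passes through the saddle point; each barrier is taken from the minimum at the reactant end of the path. The zero-point energy is the vibrational energy left at absolute zero; the saddle point's share less the starting point's is added to the electronic barrier. A correction of -4.1 kcal/mol leads from this step's barrier of 97.4 kcal/mol in electronic energy to 93.3 kcal/mol with zero-point energy. In the 151 steps counted for this class the median correction is -3.2 kcal/mol, four in five from -4.2 kcal/mol to -2.4 kcal/mol; this step's correction lies inside that range. For a further step of the class: its electronic barrier less 3.2 kcal/mol, margin 1.0 kcal/mol: enough in at least four of five counted steps. The rule's answer for this step is 94.2 kcal/mol, the calculated barrier 93.3 kcal/mol; they part by 0.9 kcal/mol: inside the margin.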